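`CC[O:8][CH2:2][CH2:4]C`

A: Three bonds carry this step. C2-H2 breaks, C4-C2 breaks, and C4-H2 forms. The reaction is `CC[O:8][CH2:2][CH2:4]C>>CC[O+:8]=[CH-:2].C[CH3:4]`.

B: Read it off the ether for me.

A: In `CC[O:8][CH2:2][CH2:4]C` the carbon C2 is bonded to O8, to H2 and to the methylene carbon C4. H2 passes from C2 to C4 while C4 leaves C2, so C4 departs with its methyl group and H2 as ethane, `CC`.

B: And what stays?

A: `[CH-:2]=[O+:8]CC`. C2 keeps one hydrogen and O8. As drawn, C2-O8 rises to a double bond, with a formal positive charge on O8 and a formal negative charge on C2.

B: What shape has the saddle point?

A: The reacting atoms C2, H2 and C4 form a ring of three atoms there.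

B: Then the open questions are these. How high is the barrier? What does the step cost from end to end? How much does either number move when the level changes?

A: A convention comes ahead of any number: energies are given in electronic energy at B3LYP-D3(BJ)/def2-SVP in the gas phase, unless something else is named, and a barrier is counted from the minimum at the reactant end of the path. The saddle point and the minima on both sides were optimised at that level, and the other levels are single points on those geometries.

B: Start with the geometry's own level.

A: For the climb the calculation gives an 81.9 kcal/mol barrier in electronic energy above the minimum at the reactant end of the path at B3LYP-D3(BJ)/def2-SVP in the gas phase. From end to end it gives a reaction energy of 66.1 kcal/mol in electronic energy between the minima at the two ends of the path at B3LYP-D3(BJ)/def2-SVP in the gas phase.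

B: Keep the functional and leave out the dispersion term. What is left?

A: The calculation then gives an 81.6 kcal/mol barrier in electronic energy above the minimum at the reactant end of the path at B3LYP/def2-SVP//B3LYP-D3(BJ)/def2-SVP in the gas phase. Put as a shift, at B3LYP-D3(BJ)/def2-SVP, in electronic energy, the D3(BJ) dispersion term moves the barrier, counted from the minimum at the reactant end of the path, by 0.3 kcal/mol, which counts as about the same. The ends of the path are separated by a reaction energy of 64.3 kcal/mol in electronic energy between the minima at the two ends of the path at B3LYP/def2-SVP//B3LYP-D3(BJ)/def2-SVP in the gas phase.

B: Now the next functional, with its other basis set.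

A: Here the calculation gives an 86.7 kcal/mol barrier in electronic energy above the minimum at the reactant end of the path at M06-2X/def2-TZVP//B3LYP-D3(BJ)/def2-SVP in the gas phase. Against the geometry's own level, going from B3LYP-D3(BJ)/def2-SVP to M06-2X/def2-TZVP//B3LYP-D3(BJ)/def2-SVP, in electronic energy in the gas phase, raises the barrier, counted from the minimum at the reactant end of the path, by 4.8 kcal/mol. For the step as a whole it gives a reaction energy of 65.8 kcal/mol in electronic energy between the minima at the two ends of the path at M06-2X/def2-TZVP//B3LYP-D3(BJ)/def2-SVP in the gas phase.

B: And the remaining functional, in that same basis set?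

A: The calculation gives an 86.0 kcal/mol barrier in electronic energy above the minimum at the reactant end of the path at ωB97M-V/def2-TZVP//B3LYP-D3(BJ)/def2-SVP in the gas phase. For the step as a whole it gives a reaction energy of 63.5 kcal/mol in electronic energy between the minima at the two ends of the path at ωB97M-V/def2-TZVP//B3LYP-D3(BJ)/def2-SVP in the gas phase.

B: And the shift in the barrier?

A: By the calculation, going from B3LYP-D3(BJ)/def2-SVP to ωB97M-V/def2-TZVP//B3LYP-D3(BJ)/def2-SVP, in electronic energy in the gas phase, raises the barrier, counted from the minimum at the reactant end of the path, by 4.0 kcal/mol.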